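Let us write the step on the board: `C([N:8](C/C=C(/c1ccc2cc(ccc2c1)OC)C)C)c1ccccc1.[CH3:5][Cl:2]>>[CH3:5][N+:8](C)(Cc1ccccc1)C/C=C(/c1cc2ccc(cc2cc1)OC)C.[Cl-:2]`. Take the nitrogen. N8 is neutral and carries three carbon groups: a methyl group, a benzyl group, and a methylene that joins it to the alkene, whose far carbon bears a methyl group and a methoxynaphthyl ring. The other reactant is the chloromethane: C5 carries three hydrogens and Cl2. In the product N8 carries four carbon groups and a positive formal charge, and Cl2 stands alone as chloride with a negative formal charge. Two bonds change: N8-C5 forms and C5-Cl2 breaks. In kind, the step is an SN2 attack on an alkyl halide by a tertiary amine.

So what do we write down as the barrier of this step? How high is it? Does that number stay put when we change the kind of energy? And with two molecules on the left, from which zero do we count?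

We fix one convention: the scale is gas-phase electronic energy, from the separate molecules, save where noted. Both geometries and energies were computed with the neural network potential OrbMol v2. On that footing this step has a barrier of 25.7 kcal/mol, in electronic energy, above the separated molecules. A single starting conformer lies behind the barrier.

Now we go from the bare electronic energy to free energy, with one term to define. The treatment of low modes after Grimme gives each vibration an entropy between that of a harmonic oscillator and that of a free rotor, closer to the rotor the softer the vibration, while zero-point energy and enthalpy stay harmonic. Free energy (Grimme's treatment of low modes, at 298 K and 1 atm) instead of electronic energy raises the barrier measured from the separate molecules by 12.8 kcal/mol. The step now has a barrier of 38.5 kcal/mol, in free energy, above the separated molecules.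

Next, the zero. Apart, or joined in a minimum of their own at the reactant side, the two partners give two different zeros. From the complex of both partners the electronic barrier is 3.0 kcal/mol higher than from the isolated molecules. For that second zero the computation gives a barrier of 28.7 kcal/mol, in electronic energy, above the complex of the two partners. Its free-energy partner is a barrier of 31.4 kcal/mol, in free energy, above the complex of both partners. The potential was built to copy ωB97M-V/def2-TZVPD.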